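The forecaster saw only the drawn structures, the list of bonds that change, and the method by which the answer would be obtained; no energy, no length and no bond order was available to it. The reaction is `C1O[C@H]1[C@@H]1[O:5][CH2:8]1>>C1O[C@H]1[C@@H]1[O+:5]=[C-:8]1.[H][H]`. The reactant `C1O[C@H]1[C@H]1[CH2:8][O:5]1` holds two three-membered rings, each with one oxygen, joined by a carbon-carbon bond. C8 is the methylene carbon of one of these rings and is bonded to the ring oxygen O5. It carries two hydrogen atoms, H8a and H8b. In the step both leave the same carbon: C8-H8a breaks, C8-H8b breaks, and H8a-H8b forms, which gives the hydrogen molecule `[H][H]`. What remains is `[C-:8]1=[O+:5][C@H]1[C@H]1CO1`, in which C8 has only two neighbours and is drawn with a formal negative charge beside a formally positive O5. The three reacting atoms C8, H8a and H8b form a ring of three atoms at the transition state.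

The forecaster reasoned that two carbon-hydrogen bonds would be traded for a single bond between the hydrogens and a divalent carbon, so that the step should be very costly. It expected the lone pair of the neighbouring oxygen to soften this cost. The forecaster thought that the small ring would suit a divalent carbon as well. The barrier was expected to stand only slightly above the reaction energy. The forecaster argued that a step this costly should have a transition state like the products, with the hydrogen molecule almost made. The forecaster pictured an uneven saddle point, in which one hydrogen would have almost left the carbon while the other should still be partly bound. For C8-H8b it therefore guessed a clearly stretched bond. For H8a-H8b it guessed a distance that would exceed that of free hydrogen only slightly.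

Geometry comes before energy. Both bonds from carbon to hydrogen start alike: the calculation gives a C8-H8a distance of 1.10 Å at the reactant end of the path and a C8-H8b distance of 1.10 Å. At the saddle point the calculation gives H8a-H8b at 1.02 Å and C8-H8a at 1.19 Å and C8-H8b at 1.66 Å at the transition state. The free hydrogen molecule at the far end has an H8a-H8b distance of 0.76 Å at the product end of the path. On the course of the path, the path runs in one stage.

How far the bonds have changed is a question of bond orders. In what comes next, charges are IAO charges and bond orders are Wiberg bond orders in the IAO basis, at B3LYP-D3(BJ)/def2-SVP. The calculation finds that H8a-H8b has made 27% of its change in bond order at the transition state, that C8-H8a has made 31% of its change in bond order, and that C8-H8b has made 36% of its change in bond order. Over all of them, the three forming and breaking bonds have made 31% of their change in bond order on average. The bond to oxygen is also affected, and the calculation gives a bond order of 1.14 for C8-O5. The two hydrogens differ in charge at the saddle point, where the calculation gives H8a with a charge of 0.20 e and H8b with a charge of -0.02 e.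

The height of the saddle point remains. By convention, energies are given in electronic energy at ωB97M-V/def2-TZVP//B3LYP-D3(BJ)/def2-SVP in the gas phase, unless something else is named, and a barrier is counted from the minimum at the reactant end of the path. The calculation gives a 93.7 kcal/mol barrier in electronic energy above the minimum at the reactant end of the path at ωB97M-V/def2-TZVP//B3LYP-D3(BJ)/def2-SVP in the gas phase. For the whole step it gives a reaction energy of 69.1 kcal/mol in electronic energy between the minima at the two ends of the path at ωB97M-V/def2-TZVP//B3LYP-D3(BJ)/def2-SVP in the gas phase. At this level the barrier stands further above the reaction energy than the forecaster expected.

The guesses can now be taken one at a time. On the bond between the hydrogens, the blind forecast of 0.96 Å for H8a-H8b at the transition state came out 0.06 Å too short, which counts as a hit. On the stretched bond from carbon, the forecast of 1.48 Å for C8-H8b came out 0.18 Å too short. On the place of the saddle point along the path, the blind forecast that the transition state would be late does not hold: this is an early transition state. On the energy, the blind forecast of 90.0 kcal/mol for the barrier in electronic energy above the minimum at the reactant end of the path at ωB97M-V/def2-TZVP//B3LYP-D3(BJ)/def2-SVP in the gas phase came out 3.7 kcal/mol too low.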